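Let us read the groups off the board, where we have drawn `C[C:9](=[O:4])[O:8][C@:7](C)(C=O)[CH3:5]>>C[C:9]([OH:4])=[O:8].C[C:7](C=O)=[CH2:5]`. C7 carries the ester oxygen O8, a methyl group, an aldehyde group and the carbon C5, which is a second methyl carbon and holds H5. O8 is joined to the carbonyl carbon C9, and C9 carries the carbonyl oxygen O4.

As drawn, from left to right, this step is an ester pyrolysis (syn elimination of an acid from a carboxylic or carbonic ester).

Comparing the two sides, we see that H5-C5 and C7-O8 break and H5-O4 forms. C5-C7 rises to a double bond, O8-C9 rises to a double bond, and C9-O4 drops to a single bond. Six atoms make the ring at the transition state: H5, C5, C7, O8, C9 and O4.

What should we look for? The forecaster expected C7 to take on positive character at the transition state. It reasoned that the alkyl groups on this tertiary carbon would stabilise that character. The forecaster argued that the aldehyde group on C7 would work against it. The forecaster concluded that the barrier would not be as low as for a simple tertiary ester. The forecaster pictured that growing charge polarising H5-C5, and then H5 would move toward O4. It expected H5-C5 to change before H5-O4. With C7-O8 stretched and H5 in mid-transfer, the transition state should be central. The path should run through one transition state in a single stage, with no hidden intermediate.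

Turning to the calculation, the level is B3LYP-D3(BJ)/def2-SVP in the gas phase and the energies are given in electronic energy, unless something else is named; a barrier is counted from the minimum at the reactant end of the path. By bond order is meant the Wiberg bond order in the IAO basis.

Let us put a finger on C7-O8 and H5-C5 on the climb: at 28% of the stretch of the path in which the bonds change the electronic energy at B3LYP-D3(BJ)/def2-SVP in the gas phase is 27.5 kcal/mol above the minimum at the reactant end of the path, with H5-O4 at 1.78 Å (bond order 0.06), H5-C5 at 1.10 Å (0.86), C7-O8 at 1.81 Å (0.66).

Where does the transition state lie? The transition state comes at 64% of the stretch of the path in which the bonds change.

How far along are the bonds at that saddle point? The blind forecast that the transition state would be central holds: the three forming and breaking bonds have made 52% of their change in bond order at the transition state, on average: by that measure (under 40% early, over 60% late) it is central; where it lies on the way, in per cent of the stretch, is another measure. C7-O8 is further along than H5-O4 at the transition state.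

How high is this saddle point? We have a barrier in electronic energy above the minimum at the reactant end of the path at ωB97M-V/def2-TZVP//B3LYP-D3(BJ)/def2-SVP in the gas phase that comes to 47.2 kcal/mol. Beside it stands a barrier in electronic energy above the minimum at the reactant end of the path at B3LYP-D3(BJ)/def2-SVP in the gas phase that comes to 41.2 kcal/mol. The blind forecast of 38.0 kcal/mol for the barrier in electronic energy above the minimum at the reactant end of the path at B3LYP-D3(BJ)/def2-SVP in the gas phase came out 3.2 kcal/mol too low.

Do the bonds change together or one after the other? The blind forecast that the path would run in one stage holds: along the path the bonds change in one stage. Now we take the two bonds to H5: H5-C5 reaches half of its change at 64% of the stretch of the path in which the bonds change, and H5-O4 reaches half of its change at 67% of that stretch. For that pair, the blind forecast that H5-C5 would change before H5-O4 along the path stays open: the calculation does not settle it.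

We go on down the path and watch H5-O4 and C7-O8 once more: at 100% of the stretch of the path in which the bonds change the electronic energy at B3LYP-D3(BJ)/def2-SVP in the gas phase is 21.8 kcal/mol above the minimum at the reactant end of the path, with H5-O4 at 0.99 Å (bond order 0.76), H5-C5 at 1.83 Å (0.07), C7-O8 at 2.31 Å (0.04). The point at 100% of that stretch is not the path's end: its energy stands 12.8 kcal/mol above the minimum at the product end of the path. The calculation gives a reaction energy in electronic energy between the minima at the two ends of the path at B3LYP-D3(BJ)/def2-SVP in the gas phase that comes to 9.0 kcal/mol.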